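Which bonds change in `CC(=O)[N-:9]/[N+:8](C)=[N:6]/C(F)F.C[C:4]#[CH:2]>>CC(=O)[N:9]1[N:8](C)[N:6](C(F)F)[CH:2]=[C:4]1C`, and what barrier does the step have?

The step drawn here, read from left to right, is a 1,3-dipolar cycloaddition of an azimine to an alkyne.

N6-C2 and N9-C4 have to be made, and no bond has to be broken outright: N6-N8 drops to a single bond, and C2-C4 drops to a double bond. The azimine is a chain of three nitrogens, N9, N8 and N6. N9 bears the negative formal charge and an acetyl group, N8 bears the positive formal charge and a methyl group, and N6 bears a difluoromethyl group. The alkyne is propyne: its end C2 bears a hydrogen, and its inner carbon C4 bears a methyl group. The product is a five-membered ring of N9, N8, N6, C2 and C4, in which the three nitrogens stand in a row between the two carbons. It carries no formal charge on any atom, and the acetyl group on N9 lies outside the ring, next to the methyl-bearing C4.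

Every structure stays as optimised in the gas phase; a solvent model changes the energy alone; as its zero a barrier has the separated molecules; all barriers rest on electronic energies from B3LYP-D3(BJ)/def2-SVP. This step has a barrier of 10.8 kcal/mol in a conductor-like polarizable continuum model of acetonitrile and one of 10.3 kcal/mol in the SMD (solvation model based on density) continuum model of acetonitrile, a shift of -0.5 kcal/mol with the change of model. With 418 steps of this class counted, eight of ten shifts lie from -1.5 kcal/mol to -0.5 kcal/mol, around a median of -1.0 kcal/mol; this step belongs to those counted and lies at the upper edge of that span. Should a further step of the class come up, to get the barrier in the SMD model of acetonitrile, take 1.0 kcal/mol off the one in the conductor-like model of acetonitrile, plus or minus 0.5 kcal/mol, the farthest that the span runs from its median; no error of a continuum model is in that margin, only the spread of the shift. For the step at hand, 10.8 kcal/mol less 1.0 kcal/mol gives 9.8 kcal/mol, and the calculation in the SMD model of acetonitrile has 10.3 kcal/mol, so that 0.5 kcal/mol lies between the two, inside the margin; with nothing taken off the gap would be the same, 0.5 kcal/mol.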